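Which bonds change in `N#C/[CH:3]=[CH:9]/[CH:7]=[CH2:8].c1coc([C:1](c2ccco2)=[S:4])c1>>N#C[C@@H:3]1[CH:9]=[CH:7][CH2:8][C:1](c2ccco2)(c2ccco2)[S:4]1`, and what barrier does the calculation give for this step?

Two new bonds have to be made: C8-C1 forms and C3-S4 forms. Three pi bonds have to be broken: C1-S4 drops to a single bond, C9-C3 drops to a single bond and C8-C7 drops to a single bond. C7-C9 rises to a double bond. The step drawn here, read from left to right, is a hetero-Diels-Alder reaction of a diene with a thiocarbonyl compound.

The diene is `[CH2:8]=[CH:7]/[CH:9]=[CH:3]/C#N`, an open chain of the four carbons C3, C9, C7 and C8, with its two double bonds between C3 and C9 and between C7 and C8. C8 is a methylene end with two hydrogens. C3, at the other end of the chain, bears one hydrogen and the cyano group. The thiocarbonyl compound is `[S:4]=[C:1](c1ccco1)c1ccco1`: S4 is doubly bonded to C1 and carries no further substituent, and C1 bears two furan rings, each attached through the ring carbon next to its oxygen.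

The product, `N#C[C@@H:3]1[CH:9]=[CH:7][CH2:8][C:1](c2ccco2)(c2ccco2)[S:4]1`, has a new six-membered ring made up of S4, C3, C9, C7, C8 and C1. In this ring C1 now bears sulfur, the methylene carbon and both furan rings, and C3 now bears sulfur beside its cyano group and hydrogen, as a stereocentre in the drawing.

Electronic energies in the gas phase, barriers from the separated molecules; both levels on geometries from B3LYP-D3(BJ)/def2-SVP. This step's barrier is 25.4 kcal/mol at B3LYP/def2-SVP and 12.1 kcal/mol at B3LYP-D3(BJ)/def2-SVP: it moves by -13.3 kcal/mol. Computed alike, 148 steps of its class show a median move of -12.4 kcal/mol; between -14.7 kcal/mol and -9.6 kcal/mol fall eight of ten moves: this step lies inside that span. For a next step of this class computed alike, add the class's median to its barrier at B3LYP/def2-SVP and allow 2.8 kcal/mol either way for the barrier at B3LYP-D3(BJ)/def2-SVP: the sum lay that near in eight of ten or more of the steps counted. Left as it stands, this step's 25.4 kcal/mol at B3LYP/def2-SVP lies 13.3 kcal/mol from its barrier at B3LYP-D3(BJ)/def2-SVP; the class's median added gives a sum of 13.0 kcal/mol, 0.9 kcal/mol away: within the allowance. This step belongs to the 148 steps counted.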